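Student: How do I work through what happens when this diazo ester meets this alkyne, from the structures to the barrier?

Tutor: Take it from the drawing, one atom at a time. Here is the step with its labels: `COC(=O)[CH:2]=[N+:1]=[N-:3].c1coc(C[C:5]#[CH:9])n1>>COC(=O)[C@H:2]1[N:1]=[N:3][C:5](Cc2ncco2)=[CH:9]1`. On the left, C2 carries one hydrogen and the ester group, and it is double-bonded to N1, which bears the positive formal charge. N1 is double-bonded in turn to N3, which bears the negative formal charge and ends the chain. In the alkyne, C9 is the terminal carbon and carries a hydrogen, while C5 carries a methylene group, and that methylene group links to the oxazole ring. C9-C5 is the triple bond.

Now the right side. C2 still has its hydrogen and its ester group, C9 its hydrogen, C5 its methylene group. The drawing shows two new bonds: C2-C9 forms and N3-C5 forms. The product as drawn holds a five-membered ring. Going round it you pass C2, N1, N3, C5 and C9. C2-N1 drops to a single bond, and C9-C5 is a double bond in the product.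

The step drawn here, read from left to right, is a 1,3-dipolar cycloaddition of a diazo compound to an alkyne.

For energies we turn to the calculation. Barriers are counted from the complex of the two partners; unless something else is named they are given in electronic energy, in the gas phase, at B3LYP-D3(BJ)/def2-SVP. Bond orders are Wiberg bond orders in the IAO basis.

Now keep your eye on C2 and C9, and on N3 and C5. Once 1% of the stretch of the path in which the bonds change lies behind, the electronic energy at B3LYP-D3(BJ)/def2-SVP in the gas phase has come to 14.8 kcal/mol above the complex of the two partners; C2-C9 measures 2.57 Å (bond order 0.06), N3-C5 measures 2.58 Å (0.05).

Where does the transition state lie? The transition state is reached at 32% of the stretch of the path in which the bonds change.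

How high does it stand? The calculation gives a 23.1 kcal/mol barrier at B3LYP-D3(BJ)/def2-SVP in the gas phase, in electronic energy, above the complex of the two partners. Beside it stands a 23.9 kcal/mol barrier at ωB97M-V/def2-TZVP//B3LYP-D3(BJ)/def2-SVP in the gas phase, in electronic energy, above the complex of the two partners.

How far have the two forming bonds come at that point? The two forming bonds have made 28% of their change in bond order at the transition state, on average: by that measure (under 40% early, over 60% late) it is early; where it lies on the way, in per cent of the stretch, is another measure. Along the path the bonds change in one stage. In the calculation the reacting atoms form a ring of five atoms at the transition state, and the shape there is s-trans: the oxygen of the ester's carbonyl group stands on the side of its bond to C2 away from the double bond C2-N1.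

Now return to C2 and C9, and to N3 and C5. Once 99% of the stretch of the path in which the bonds change lies behind, the electronic energy at B3LYP-D3(BJ)/def2-SVP in the gas phase has come to 28.8 kcal/mol below the complex of the two partners; C2-C9 measures 1.53 Å (bond order 0.99), N3-C5 measures 1.54 Å (0.99). The path goes on beyond the point at 99% of that stretch: the energy there is still 10.2 kcal/mol above the minimum at the product end of the path. For the whole step the calculation finds a -39.0 kcal/mol reaction energy at B3LYP-D3(BJ)/def2-SVP in the gas phase, in electronic energy, between the minima at the two ends of the path.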